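Start with what the drawing allows and nothing beyond it. The reaction as written is `C[CH2:5][CH2:1][OH:7].N/[N:6]=[CH:8]\N>>[O:7]=[CH2:1].C[CH2:5][CH:8](N)[NH:6]N`. On the left stands `C[CH2:5][CH2:1][OH:7]`, a chain of three carbons: the hydroxyl group, O7 with its H7, sits on C1, the next carbon along is C5, and C5 carries the terminal methyl group. Beside it stands `N/[N:6]=[CH:8]\N`, in which C8 and N6 are joined by a double bond; one amino group sits on C8 and a second amino group sits on N6. On the right stand `[O:7]=[CH2:1]` and `C[CH2:5][CH:8](N)[NH:6]N`.

Compare the two sides atom by atom. C1 keeps O7 and no longer holds C5. C5, still with its methyl group, now sits on C8, and the former H7 now sits on N6. Two bonds form, C5-C8 and H7-N6, and two break, C1-C5 and O7-H7. C1-O7 rises to a double bond and C8-N6 drops to a single bond. In the calculation the reacting atoms form a ring of six atoms at the transition state: C1, O7, H7, N6, C8 and C5.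

That much is bookkeeping: it names the bonds involved and says nothing about how the change runs. What has to be known? Where along the path does the transition state lie? Do the four bonds that form or break change together, or one after the other? How high is the barrier, and how do the two ends of the path compare in energy?

Each number needs its terms fixed. Energies are given in electronic energy at B3LYP-D3(BJ)/def2-SVP in the gas phase, unless something else is named, and a barrier is counted from the complex of the two partners. By bond order is meant the Wiberg bond order in the IAO basis, by charge the IAO charge.

The check begins with four pairs of atoms and the energy beside them: H7 with O7 and with N6, C5 with C1 and with C8. Where do these atoms stand near the start of the stretch in which the bonds change? 1% into the stretch of the path in which the bonds change, the electronic energy at B3LYP-D3(BJ)/def2-SVP in the gas phase stands at 18.7 kcal/mol above the complex of the two partners; C5-C8 is 2.79 Å long (bond order 0.01), H7-N6 is 1.61 Å long (0.18), C1-C5 is 1.63 Å long (0.96), O7-H7 is 0.99 Å long (0.70).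

One point settles little on its own. Further along the stretch, the same four pairs are the ones to inspect. Does H7 now stand nearer to O7 or to N6? And does C5 stand nearer to C1 or to C8? 50% into that stretch the energy stands at 68.0 kcal/mol; C5-C8 is 2.45 Å long (bond order 0.21), H7-N6 is 1.07 Å long (0.72), C1-C5 is 2.22 Å long (0.47), O7-H7 is 1.57 Å long (0.17). At 50% of that stretch the path is not yet at its end: the energy there lies 43.6 kcal/mol above the minimum at the product end of the path. The calculation gives a reaction energy of 24.4 kcal/mol in electronic energy between the minima at the two ends of the path at B3LYP-D3(BJ)/def2-SVP in the gas phase.

Where, then, does the transition state lie? The transition state lies at 58% of the stretch of the path in which the bonds change. Judged by how far the bond changes have come, the transition state is late. How many stages does the path have? The path runs in one stage.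

How high does the transition state stand? The path comes with a 69.3 kcal/mol barrier in electronic energy above the complex of the two partners at B3LYP-D3(BJ)/def2-SVP in the gas phase. Beside it stands a 75.8 kcal/mol barrier in electronic energy above the complex of the two partners at ωB97M-V/def2-TZVP//B3LYP-D3(BJ)/def2-SVP in the gas phase.

The question of sequence remains, and a sceptic wants it answered bond by bond, with a place on the stretch for each. O7-H7 is half changed at 33% of the stretch of the path in which the bonds change, and H7-N6 is half changed at 34% of that stretch. C1-C5 is half changed at 48% of that stretch, and C5-C8 is half changed at 68% of that stretch. What do these places amount to as a sequence? Along the path O7-H7 and H7-N6 change together. Along the path C5-C8 lags behind C1-C5, and along the path C5-C8 lags behind H7-N6.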